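Student: If this five-membered ring falls apart into two fragments, where along the way do the two ring bonds let go, and how high is the climb?

Tutor: Let us begin with what is drawn. The reactant `O[CH:6]1[NH:3][O:7][CH2:1][CH:8]1O` is a saturated ring of five atoms, and going round it we meet C6, N3, O7, C1 and C8. C6 carries a hydroxyl group and has the ring nitrogen N3 as its neighbour. C8 carries a hydroxyl group as well and sits between C6 and C1. C1 is a methylene carbon attached to the ring oxygen O7, and O7 is attached to N3. The products are `[H]/[O+]=[CH:6]\[NH:3][O-:7]`, which keeps C6, N3 and O7 and is drawn with a positive charge on the hydroxyl oxygen and a negative charge on O7, and `O[CH:8]=[CH2:1]`, which keeps C8 and C1. Read against each other, the drawings say that C1-O7 breaks and C6-C8 breaks, while C8-C1 rises to a double bond, as does the bond from C6 to its hydroxyl oxygen. No new bond is made between the fragments.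

A forecaster who saw only these structures reasoned as follows. It reasoned that the barrier would be paid by the cleavage of two bonds, and that the pi bonds appearing in the products would offset this only in part. The forecaster thought that positive charge building on C6 could be spread onto its hydroxyl oxygen and onto the nitrogen lone pair, so it expected C6-C8 to lengthen before C1-O7. The forecaster argued that O7 could not carry its charge alone, so it expected a single passage with no intermediate. The forecaster judged that the charged fragment and the enol should lie above the closed ring, and it therefore expected a transition state that looks like the products.

Now we walk the path. Two conventions are needed: energies are given in electronic energy at B3LYP-D3(BJ)/def2-SVP in the gas phase, unless something else is named, and a barrier is counted from the minimum at the reactant end of the path. Also, by bond order is meant the Wiberg bond order in the IAO basis, by charge the IAO charge.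

Look at the two breaking ring bonds at a point on the way up: 23% into the stretch of the path in which the bonds change, the electronic energy at B3LYP-D3(BJ)/def2-SVP in the gas phase stands at 26.9 kcal/mol above the minimum at the reactant end of the path; C1-O7 is 1.83 Å long (bond order 0.73), C6-C8 is 1.83 Å long (0.76).

Where is the summit? The calculation places a barrier of 40.4 kcal/mol in electronic energy above the minimum at the reactant end of the path at B3LYP-D3(BJ)/def2-SVP in the gas phase. On the same geometries, the second method yields a barrier of 51.0 kcal/mol in electronic energy above the minimum at the reactant end of the path at ωB97M-V/def2-TZVP//B3LYP-D3(BJ)/def2-SVP in the gas phase. As for the height, the blind forecast of 37.0 kcal/mol for the barrier in electronic energy above the minimum at the reactant end of the path at B3LYP-D3(BJ)/def2-SVP in the gas phase lies 3.4 kcal/mol under the calculated value.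

Concerning the place of the summit among the bond changes, the blind forecast that the transition state would be late holds: judged by how far the bond changes have come, the transition state is late.

Next, keep your eye on the same two distances on the product side, where the fragments are separating: 95% into the stretch of the path in which the bonds change, the electronic energy at B3LYP-D3(BJ)/def2-SVP in the gas phase stands at 28.4 kcal/mol above the minimum at the reactant end of the path; C1-O7 is 2.51 Å long (bond order 0.07), C6-C8 is 2.66 Å long (0.05).

What about the course as a whole? The blind forecast that the path would run in one stage holds: along the path the bonds change in one stage.

That leaves the sequence of the two cleavages: the forecast that C6-C8 would change before C1-O7 along the path stays open: the calculation does not settle it.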